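In `C/[C:8](O[CH2:5][C:3]#N)=[N:6]\N>>C[C@:8]1([N:6](N)[C:3]#N)O[CH2:5]1` the bonds that have to be made and broken are these: C5-C8 forms, N6-C3 forms, C5-C3 breaks. This step is classed by the bonds that change in it: a carbon-carbon bond forms, a carbon-nitrogen bond forms, a carbon-carbon bond breaks and a carbon-nitrogen double bond becomes a single bond; the other members are steps that start from one molecule, taken from a public data set and computed anew, that share this pattern. In the steps of one class the same bonds change and the same ones share an atom; the members have at most 10 non-hydrogen atoms. The reactant is an open chain with no ring in it. C8 carries a methyl group, an oxygen and a double bond to N6, and N6 carries an amino group. That oxygen is bonded on to C5, a methylene carbon, and C5 is bonded to C3, the carbon of the cyano group, whose triple bond to nitrogen ends the chain. C5 and C8 are linked through the oxygen alone. C8-N6 drops to a single bond. At the saddle point the reacting atoms C3, C5, C8 and N6 form a ring of four atoms. New in the product is a ring of three atoms, made of C5, C8 and the oxygen. C8 now bears the methyl group and N6 beside its two ring bonds, and N6 bears the amino group and the cyano group. One level throughout, B3LYP-D3(BJ)/def2-SVP, gas phase, geometries and harmonic frequencies included; in this class one molecule passes through the saddle point; each barrier is taken from the minimum at the reactant end of the path. Zero-point energy is what a molecule's vibrations keep at absolute zero; a barrier takes in its change from starting point to saddle point. A correction of -2.0 kcal/mol leads from this step's barrier of 82.1 kcal/mol in electronic energy to 80.1 kcal/mol with zero-point energy. In the 99 steps counted for this class the median correction is -2.4 kcal/mol, four in five from -3.3 kcal/mol to -1.5 kcal/mol; this step's correction lies inside that range. The rule to carry over: electronic barrier less 2.4 kcal/mol gives the barrier with zero-point energy, within 0.9 kcal/mol for at least four in five counted steps. For this step the median correction gives 79.7 kcal/mol, the computed barrier 80.1 kcal/mol: a gap of 0.4 kcal/mol, inside the margin.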